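Let us look at what sits on the reacting atoms in `C[C:9]([CH:5]=[CH2:7])=[CH2:4].C/[N:6]=[CH:8]/c1ccncc1>>C[C:9]1=[CH:5][CH2:7][C@@H:8](c2ccncc2)[N:6](C)[CH2:4]1`. C9 carries a methyl group and is bonded to the methylene end C4 and to C5, and C5 is bonded to the other methylene end C7. On the second molecule, C8 carries a pyridine ring and N6 carries a methyl group. Two bonds must form: C7-C8 and C4-N6. In the drawing, C5-C9 rises to a double bond, while C7-C5, C9-C4 and C8-N6 each drop to a single bond. We can read a six-membered ring in the product.

As drawn, from left to right, this step is a hetero-Diels-Alder reaction of a diene with a heterodienophile.

What would one say from these structures alone? The forecaster reasoned that an imine with a methyl group on nitrogen and no acid present would be a sluggish partner. It thought the pyridine ring on C8 would help only a little. The forecaster expected the methyl group on C9 to raise the highest occupied orbital of the diene only mildly. It concluded that the step should be a slow one. For the overall energy, the forecaster argued that two pi bonds would become two sigma bonds, so the step should be exothermic. It expected the lost conjugation between the imine and the pyridine ring to moderate that release.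

Now we need a convention for our energies: unless something else is named, an energy here is an electronic energy at ωB97M-V/def2-TZVP on geometries from B3LYP-D3(BJ)/def2-SVP in the gas phase and a barrier is counted from the separated molecules. This step's numbers are for its endo transition state, which lies above the exo one. For this saddle point we have a barrier that comes to 26.1 kcal/mol in electronic energy above the separated molecules at ωB97M-V/def2-TZVP//B3LYP-D3(BJ)/def2-SVP in the gas phase. The blind forecast of 28.0 kcal/mol for the barrier in electronic energy above the separated molecules at ωB97M-V/def2-TZVP//B3LYP-D3(BJ)/def2-SVP in the gas phase turned out 1.9 kcal/mol too high, which counts as a hit.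

Where else could we start the count? The two partners also form a complex at the reactant end of the path, and from that minimum we have a barrier that comes to 28.6 kcal/mol in electronic energy above the complex of the two partners at ωB97M-V/def2-TZVP//B3LYP-D3(BJ)/def2-SVP in the gas phase. Counted from the complex of the two partners the barrier in electronic energy at B3LYP-D3(BJ)/def2-SVP in the gas phase is 3.8 kcal/mol higher than counted from the separated molecules. The depth of the complex is no sharp number here: in a double-zeta basis close partners borrow each other's basis functions, and that lowers both the complex and the transition state by a few kcal/mol against the separated molecules.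

Let us now hold the structures still and change only the method. Keeping the structures of the saddle point and of the minima on both sides as B3LYP-D3(BJ)/def2-SVP gave them, the barrier in electronic energy above the separated molecules in the gas phase is 19.4 kcal/mol at B3LYP-D3(BJ)/def2-SVP, 19.4 kcal/mol at B3LYP-D3(BJ)/6-31G(d), 23.2 kcal/mol at M06-2X/6-311+G(d,p), 25.3 kcal/mol at ωB97X-D/6-311+G(d,p) and 26.1 kcal/mol at ωB97M-V/def2-TZVP. Staying with the same functional, from B3LYP-D3(BJ)/def2-SVP to B3LYP-D3(BJ)/6-31G(d)//B3LYP-D3(BJ)/def2-SVP the barrier, counted from the separated molecules, moves by 0.0 kcal/mol: the two values count as about the same; both barriers are in electronic energy in the gas phase. Moving to another functional, with B3LYP-D3(BJ)/def2-SVP as the reference, M06-2X/6-311+G(d,p)//B3LYP-D3(BJ)/def2-SVP gives a barrier, counted from the separated molecules, that is 3.8 kcal/mol higher, in electronic energy in the gas phase. For the third functional on our board, with B3LYP-D3(BJ)/def2-SVP as the reference, ωB97X-D/6-311+G(d,p)//B3LYP-D3(BJ)/def2-SVP gives a barrier, counted from the separated molecules, that is 5.9 kcal/mol higher, in electronic energy in the gas phase.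

We can also surround the system with a continuum. To begin, the barrier, counted from the separated molecules, moves by 0.7 kcal/mol on the way from the gas phase into a conductor-like polarizable continuum model of acetonitrile, at B3LYP-D3(BJ)/def2-SVP, in electronic energy: the two values count as about the same. Next, the barrier, counted from the separated molecules, moves by 0.2 kcal/mol on the way from the gas phase into the SMD (solvation model based on density) continuum model of acetonitrile, at B3LYP-D3(BJ)/def2-SVP, in electronic energy: the two values count as about the same. Then, the barrier, counted from the separated molecules, moves by 0.4 kcal/mol on the way from the gas phase into a conductor-like polarizable continuum model of toluene, at B3LYP-D3(BJ)/def2-SVP, in electronic energy: the two values count as about the same. Finally, the barrier, counted from the separated molecules, moves by 0.4 kcal/mol on the way from the gas phase into the SMD (solvation model based on density) continuum model of toluene, at B3LYP-D3(BJ)/def2-SVP, in electronic energy: the two values count as about the same.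

Where does the step lead? We get a reaction energy of -25.7 kcal/mol in electronic energy between the minima at the two ends of the path at ωB97M-V/def2-TZVP//B3LYP-D3(BJ)/def2-SVP in the gas phase. The step has a reaction energy of -33.3 kcal/mol in electronic energy between the separate, relaxed molecules of the two sides at ωB97M-V/def2-TZVP//B3LYP-D3(BJ)/def2-SVP in the gas phase. The blind forecast of -30.0 kcal/mol for the reaction energy in electronic energy between the separate, relaxed molecules of the two sides at ωB97M-V/def2-TZVP//B3LYP-D3(BJ)/def2-SVP in the gas phase turned out 3.3 kcal/mol too high.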